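`C[C@H](c1ccccc1Cl)[CH:9]=[O+:7][BH-:1](C)C`

Two methyl groups and the hydrogen H1 sit on boron B1 of the reactant, and the carbon C9, double-bonded to O7, carries one hydrogen and a stereocentre. That stereocentre bears a methyl group, a hydrogen and a phenyl ring with chlorine on the ring carbon next to the point of attachment. The step as drawn is `C[C@H](c1ccccc1Cl)[CH:9]=[O+:7][BH-:1](C)C>>C[C@H](c1ccccc1Cl)[CH2:9][O:7][B:1](C)C`. The step drawn here, read from left to right, is a hydride shift from boron to carbon in the Lewis adduct of a borane and a carbonyl compound.

The reactant is one neutral molecule with two formal charges: plus on O7 and minus on B1. O7 links the carbonyl carbon C9 to boron, and B1 has four substituents as drawn: O7, H1 and the two methyl groups. The reacting atoms form a chain, with H1 on B1 at one end and C9 at the other, joined through O7. Three changes can be read from the two drawings. The H1-C9 bond forms, the B1-H1 bond breaks, and C9-O7 drops to a single bond. B1-O7 is drawn as a single bond on both sides. The stereocentre, the chlorinated phenyl ring and the methyl groups on boron take no part in these changes, and the stereocentre is drawn with one configuration on both sides. In the product, C9 is a methylene carbon bearing the former H1, O7 is a neutral oxygen with two single bonds, and B1 is a neutral boron with three substituents, all formal charges being gone.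

Counted from the reactant at its lowest located minimum: electronic energies, gas phase, geometries from B3LYP-D3(BJ)/def2-SVP throughout. From B3LYP-D3(BJ)/def2-SVP to ωB97M-V/def2-TZVP this step's barrier goes from 13.2 kcal/mol to 11.8 kcal/mol: by -1.4 kcal/mol. Of its class 30 steps are computed alike: for them that move has a median of -1.6 kcal/mol, and eight of ten lie between -2.8 kcal/mol and -0.9 kcal/mol: this step lies inside that span. The barrier at B3LYP-D3(BJ)/def2-SVP with the class's median added came within 1.2 kcal/mol of the barrier at ωB97M-V/def2-TZVP in eight of ten or more of these steps: allow for as much on a next step of the class. On this step itself 13.2 kcal/mol with the median added gives 11.6 kcal/mol, 0.2 kcal/mol from the 11.8 kcal/mol at ωB97M-V/def2-TZVP: within that allowance.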